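Here is the step on the board: `CC(C)[C:3]#[N+:4][N-:6]/[CH:2]=[CH:7]/C>>CC(C)[C:3]1=[N:4][N:6]=[CH:2][C@H:7]1C`.

We have one bond to make, C3-C7, and nothing is drawn as breaking outright. The rest of the work is a reshuffling of the bonds along the chain. C2-C7 drops to a single bond. N6-C2 rises to a double bond. C3-N4 is drawn triple on the left and double on the right. Let us walk the chain: C3 carries the isopropyl group, then come N4 with its formal plus charge, N6 with its formal minus charge, C2 with its hydrogen, and C7 with its methyl group. That makes five atoms, and the new bond joins the two ends of the chain, so a five-membered ring closes. On the right the formal charges are gone, and C7 is drawn as a stereocentre.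

The step drawn here, read from left to right, is a 1,5-electrocyclisation of an N-vinyl nitrile imine.

The saddle point and the minima on both sides are optimised at B3LYP-D3(BJ)/def2-SVP, and every other level here is a single point on those structures. So we have some questions for the board. How high is the saddle point above the reactant? How far does that height shift at B3LYP-D3(BJ)/6-31G(d), and how far at ωB97X-D/def2-TZVP? And where does the product lie against the reactant at each of them?

Unless something else is named, an energy here is an electronic energy at B3LYP-D3(BJ)/def2-SVP in the gas phase and a barrier is counted from the reactant at its lowest located minimum.

We begin with the level that changes the basis set and keeps the functional. Set against B3LYP-D3(BJ)/def2-SVP, B3LYP-D3(BJ)/6-31G(d)//B3LYP-D3(BJ)/def2-SVP lowers the barrier, counted from the reactant at its lowest located minimum, by 2.2 kcal/mol; both barriers are in electronic energy in the gas phase. Now we change both the functional and the basis set. Set against B3LYP-D3(BJ)/def2-SVP, ωB97X-D/def2-TZVP//B3LYP-D3(BJ)/def2-SVP lowers the barrier, counted from the reactant at its lowest located minimum, by 1.2 kcal/mol; both barriers are in electronic energy in the gas phase.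

With the shifts on the board, we can write down the heights themselves, in the same order. One set of structures, the saddle point and the minima on both sides as optimised at B3LYP-D3(BJ)/def2-SVP, gives a barrier in electronic energy above the reactant at its lowest located minimum in the gas phase of 17.3 kcal/mol at B3LYP-D3(BJ)/def2-SVP, 15.1 kcal/mol at B3LYP-D3(BJ)/6-31G(d) and 16.1 kcal/mol at ωB97X-D/def2-TZVP.

Now we turn to the other end of the path, the product with its closed ring. The level of the optimisation gives a reaction energy of -35.4 kcal/mol at B3LYP-D3(BJ)/def2-SVP in the gas phase, in electronic energy, between the reactant and the product, each at its lowest located minimum. With the changed basis set we write down a reaction energy of -39.5 kcal/mol at B3LYP-D3(BJ)/6-31G(d)//B3LYP-D3(BJ)/def2-SVP in the gas phase, in electronic energy, between the reactant and the product, each at its lowest located minimum. With the changed functional and basis set we write down a reaction energy of -43.7 kcal/mol at ωB97X-D/def2-TZVP//B3LYP-D3(BJ)/def2-SVP in the gas phase, in electronic energy, between the reactant and the product, each at its lowest located minimum.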